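`[BH3-:5][NH3+:3].FC(F)[C:2](C1CCCC1)=[O:7]>>[BH2:5][NH2:3].FC(F)[C@H:2](C1CCCC1)[OH:7]`

`[BH3-:5][NH3+:3].FC(F)[C:2](c1ccccc1Cl)=[O:7]>>[BH2:5][NH2:3].FC(F)[C@H:2](c1ccccc1Cl)[OH:7]`

The pair shown is made of two reactions of a single class: each time, from left to right as drawn, a transfer of two hydrogens from an amine borane to a carbonyl group.

Both reactions share one left-hand partner, the amine borane, in which B5 is bonded to N3, with H5 on B5 and H3 on N3. Both carbonyl partners carry a difluoromethyl group on the carbonyl carbon C2, which is double-bonded to O7. The right-hand side of each reaction holds two molecules: the boron-nitrogen compound left from the amine borane, with B5 bonded to N3 and without the formal charges of the left-hand side, and an alcohol in which C2 is a stereocentre. Two bonds are new on the right-hand side, H5-C2 and H3-O7. Two bonds of the left-hand side are gone, B5-H5 and H3-N3. C2-O7 drops to a single bond. The one group that differs between the members is bonded directly to C2 on both sides, on an atom whose bonds change. In the cyclopentyl member it is a saturated five-membered carbon ring, joined to C2 through one ring carbon. In the 2-chlorophenyl member it is a benzene ring, joined to C2 through one ring carbon, with the chlorine atom on the adjacent ring carbon, three bonds from C2.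

One definition serves both members: right-hand side less left-hand side, taken between the separate, relaxed molecules of the two sides; reaction energies are ranked with their signs, the more negative being the lower, and not ranked at 1.0 kcal/mol or less apart; at neither level is a structure relaxed again: reactants and products stand as optimised at B3LYP-D3(BJ)/def2-SVP; gas phase and electronic energy are common to the four reaction energies.

Taken at B3LYP-D3(BJ)/def2-SVP, the reaction energy is -24.8 kcal/mol in the cyclopentyl member's case and -27.6 kcal/mol in the 2-chlorophenyl member's, so that the 2-chlorophenyl member lies 2.8 kcal/mol lower.

For the reaction energy at ωB97M-V/def2-TZVP the calculation returns -26.9 kcal/mol for the cyclopentyl member and -30.0 kcal/mol for the 2-chlorophenyl member: the 2-chlorophenyl member is lower in reaction energy by 3.1 kcal/mol.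

Subtracting the cyclopentyl member's reaction energy from the 2-chlorophenyl member's gives the energy of a formal exchange: the 2-chlorophenyl member's reaction forwards, the cyclopentyl member's backwards.

From B3LYP-D3(BJ)/def2-SVP to ωB97M-V/def2-TZVP, -2.1 kcal/mol is the shift of the cyclopentyl member's reaction energy and -2.4 kcal/mol that of the 2-chlorophenyl member's: the difference goes from -2.8 kcal/mol to -3.1 kcal/mol, a change of 0.3 kcal/mol.

The count for this class covers 275 pairs built from 255 reactions: the median shift of a reaction energy is 1.7 kcal/mol in size, the median change of a difference 0.5 kcal/mol; eight in ten differences change by 1.3 kcal/mol or less; ranking is possible at B3LYP-D3(BJ)/def2-SVP for 200 pairs: at ωB97M-V/def2-TZVP the ranking comes out the same in 185, opposite in none, too close to call in 15; this pair was itself counted for the class.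

Given a further pair from this class, estimate the difference at ωB97M-V/def2-TZVP by the one at B3LYP-D3(BJ)/def2-SVP; eight times out of ten the two lie within 1.3 kcal/mol; of the 200 ranked pairs the ranking survives in 185; single reaction energies are shifted at least twice as much, 1.7 kcal/mol against 0.5 kcal/mol in the median; the counts compare one setting with the other and give no verdict on either level.

For this pair the rule is off by 0.3 kcal/mol, a miss within the 1.3 kcal/mol that covers eight pairs in ten; the 2-chlorophenyl member stays the lower member, at B3LYP-D3(BJ)/def2-SVP and at ωB97M-V/def2-TZVP.

How often such an estimate holds was counted on some computed cases of the class; for further cases it may hold less often.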